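Come up to the board and look at this step with me: `[CH:6]#[N+:1][NH-:2].CN(C)C(=O)[C:7]1=[CH:4]CCC1>>CN(C)C(=O)[C@:7]12CCC[C@H:4]1[NH:2][N:1]=[CH:6]2`. The forecaster reasoned that a linear three-atom dipole would add across the double bond of the ring and build a new ring in one closure. The step drawn here, read from left to right, is a 1,3-dipolar cycloaddition of a nitrile imine to an alkene. Partner A is `[CH:6]#[N+:1][NH-:2]`, which bears N1, N2 and C6, and partner B is `CN(C)C(=O)[C:7]1=[CH:4]CCC1`, which bears C4 and C7.

What can you read off the drawing alone? C7 carries the dimethylamide group and sits in a five-membered ring, and C4 is its neighbour in that ring, joined to it by the double bond. Two bonds form, C6-C7 and N2-C4, while C7-C4 drops to a single bond and C6-N1 drops from a triple to a double bond. C6, N1, N2, C4 and C7 end up in a new five-membered ring, fused to the old one at C7-C4.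

So how high should the barrier be? The forecaster reasoned that the cost would come from bending the two partners toward the ring and from pi bonding lost before the new sigma bonds pay it back. It reasoned that the dimethylamide group should make the alkene a reasonable acceptor. The forecaster judged that C7 would be the less natural site for the carbon end of the dipole, and that a fully substituted centre there would add to the cost. It expected a barrier above that of the simplest pairing of a dipole with an alkene.

What about the two new bonds at the transition state? The forecaster expected the carbon-carbon bond to be the more developed of the pair. It reasoned that C4 would be a less eager partner for N2. Both bonds should stand well beyond their final lengths. The partners should still be nearly undistorted, so the transition state should sit early on the path.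

Now you can open the calculation. Along the path the bonds change in one stage. The saddle point carries a single imaginary frequency of 358i cm-1. There the reacting atoms form a ring of five atoms, and the carbonyl group on C7 is s-trans.

How high is the climb to that point? As you read on, unless the sentence names something else, read every energy as enthalpy at ωB97M-V/def2-TZVP on geometries from B3LYP-D3(BJ)/def2-SVP in the gas phase and every barrier as measured from the separated molecules. On the geometries optimised at B3LYP-D3(BJ)/def2-SVP, the saddle point's and those of the minima on both sides, the barrier in enthalpy above the separated molecules in the gas phase comes to 2.6 kcal/mol at B3LYP-D3(BJ)/def2-SVP, 11.3 kcal/mol at B3LYP/6-31G(d), 4.2 kcal/mol at M06-2X/6-311+G(d,p), 5.3 kcal/mol at ωB97X-D/def2-SVP and 5.8 kcal/mol at ωB97M-V/def2-TZVP. The blind forecast of 12.0 kcal/mol for the barrier in enthalpy above the separated molecules at ωB97M-V/def2-TZVP//B3LYP-D3(BJ)/def2-SVP in the gas phase proved 6.2 kcal/mol too high. And at the other end of the path? The whole step carries a reaction energy of -64.0 kcal/mol in enthalpy between the separate, relaxed molecules of the two sides at ωB97M-V/def2-TZVP//B3LYP-D3(BJ)/def2-SVP in the gas phase.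

What does it cost each partner to take up its shape at the saddle point? The electronic distortion energy of partner B at B3LYP-D3(BJ)/def2-SVP in the gas phase, 4.7 kcal/mol, is smaller than that of partner A, 12.1 kcal/mol. Set against those two stands an electronic interaction energy of -15.0 kcal/mol between the two distorted partners at the transition state at B3LYP-D3(BJ)/def2-SVP in the gas phase.

Where do the frontier orbitals of the two molecules lie? Partner A has the HOMO of partner A at -6.5 eV at B3LYP-D3(BJ)/def2-SVP and the LUMO of partner A at -0.7 eV at B3LYP-D3(BJ)/def2-SVP. Partner B, in turn, has the HOMO of partner B at -6.5 eV at B3LYP-D3(BJ)/def2-SVP and the LUMO of partner B at -0.6 eV at B3LYP-D3(BJ)/def2-SVP. The gap from the HOMO of partner A to the LUMO of partner B at B3LYP-D3(BJ)/def2-SVP, 6.0 eV, and the gap from the HOMO of partner B to the LUMO of partner A at B3LYP-D3(BJ)/def2-SVP, 5.8 eV, are about the same.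

Back to geometry, then. Take C6-C7 now. The path ends with C6-C7 at 1.52 Å at the product end of the path, and the saddle point has C6-C7 at 2.27 Å at the transition state. The forecast of 2.25 Å for C6-C7 proved 0.02 Å too short, which counts as a hit. On the nitrogen side of the dipole the corresponding pair is N2-C4 at 1.48 Å at the product end of the path and N2-C4 at 2.48 Å at the transition state. The forecast of 2.45 Å for N2-C4 proved 0.03 Å too short, which counts as a hit.

What does each new bond contribute to the motion across the saddle point? C6-C7 makes up 68% of the stretching of the two forming bonds in the imaginary mode, and N2-C4 makes up 32% of the stretching of the two forming bonds in the imaginary mode.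

Next come the electrons. For this part, by bond order is meant the Wiberg bond order in the IAO basis, by charge the IAO charge, at B3LYP-D3(BJ)/def2-SVP. On the carbon end of partner A you find -0.21 e on C6 at the reactant end of the path and -0.13 e on C6 at the transition state. On its nitrogen end stand -0.43 e on N2 at the reactant end of the path and -0.39 e on N2 at the transition state.

Now look at the bonds themselves. The saddle point shows a C6-C7 bond order of 0.25 and an N2-C4 bond order of 0.20. In the same structure, the bonds already present in the partners show a C6-N1 bond order of 2.11, a C7-C4 bond order of 1.57 and an N1-N2 bond order of 1.46. How much of the change is done at this point? C6-C7 stands at 25% of its change in bond order, and N2-C4 stands at 21% of its change in bond order. The two forming bonds have made 23% of their change in bond order on average. The blind forecast that the transition state would be early holds: this is an early transition state.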